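The bonds at stake are drawn in `C/[N+:3]([O-:6])=[CH:4]/C1CC1.N#CC[C:9]#[CH:7]>>C[N:3]1[O:6][CH:7]=[C:9](CC#N)[C@@H:4]1C1CC1`. C4-C9 forms between the doubly bonded carbon of the nitrone and the internal carbon of the alkyne, and in the same step O6-C7 forms between the nitrone's oxygen and the alkyne's end carbon. No bond is cut outright as drawn; C4-N3 drops to a single bond and C9-C7 drops to a double bond. One partner is a nitrone, with N3 double-bonded to C4 and single-bonded to O6. The other is a terminal alkyne that is a nitrile as well, with C9 triple-bonded to C7. In the nitrone, N3 bears the positive formal charge and a methyl group, O6 bears the negative formal charge, and C4 bears one hydrogen and a cyclopropyl group. In the alkyne, C7 bears one hydrogen, and C9 bears a methylene group that carries the cyano group. The product holds a new ring of five atoms. In it, N3 and O6 are formally neutral, and C4 is a stereocentre, drawn with one configuration.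

We have computed 43 reactions of this reaction's class ourselves and counted them into a card (a summary in numbers, counted over reactions of one class); as drawn, each of them is a 1,3-dipolar cycloaddition of a nitrone to an alkyne; without exception they pair a nitrone with a terminal alkyne; where a reaction has more than one path, the card counts the one that bonds the substituted carbon of the alkyne to the carbon end of the dipole. Among the card's reactions the group on the nitrone's carbon and the group on the triple bond change; that is all in which they differ as drawn. At ωB97M-V/def2-TZVP//B3LYP-D3(BJ)/def2-SVP in the gas phase, all energies are electronic; a barrier counts from the separated molecules. The barriers on the card centre on a median of 9.8 kcal/mol and, for eight of ten, stay between 7.8 kcal/mol and 16.5 kcal/mol. Tried on its own members, each left out in turn, the median of the others misses the calculated barrier by 2.6 kcal/mol on the mean; 53% of these estimates lie within two kcal/mol. For this reaction the estimate, the median of the other members, is 9.6 kcal/mol. This reaction's calculated barrier is 10.5 kcal/mol. Among the card's barriers this one lies inside the span that holds eight of ten. The estimate missed by 0.9 kcal/mol, too low; that is smaller than the card's mean error of 2.6 kcal/mol. At the saddle point, C4-C9 measures 2.22 Å to 2.32 Å in eight of ten of the card's reactions, 2.25 Å by the card's estimate and 2.26 Å in the calculation; O6-C7 measures 1.95 Å to 2.09 Å in eight of ten of the card's reactions, 2.02 Å by the card's estimate and 2.03 Å in the calculation.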